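Formic acid `O=CO` and the imidate `[H]/N=C(/C)OC` combine in the reaction `O[CH:3]=[O:2].[H]/N=[C:9](/C)[O:1]C>>[H]/N=[C:9](/C)[O:2][CH:3](O)[O:1]C`. How high is the barrier, and what is the reaction energy? The convention for the answer is given next. The RGD1 data set reports no path followed from this saddle point at a DFT level; it assigned the saddle point to this reaction with a trained classifier. The saddle point and the energies are the set's: electronic energies at B3LYP-D3/TZVP in the gas phase, each side as the set optimised it, each molecule on its own. Ours, at B3LYP-D3(BJ)/def2-SVP on the set's geometries, are the bond orders (Wiberg, IAO basis) and the IAO charges.

What has to be known before any energy is named? To begin, which bonds change. In the reactants O1 carries a methyl group and is bonded to C9, the imine carbon; O2 is doubly bonded to C3. In the product O1 sits on C3, and O2 bridges C3 and C9. So O1-C3 forms, C9-O2 forms, C9-O1 breaks, and C3-O2 drops to a single bond.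

What shape does the saddle point take? The reacting atoms O1, C3, O2 and C9 form a ring of four atoms.

How long are the three forming and breaking bonds in that ring? The optimised structure has O1-C3 at 1.68 Å and C9-O2 at 1.97 Å and C9-O1 at 1.84 Å at the transition state.

Which of the two new bonds has come further? On that point, O1-C3 is further along than C9-O2 at the transition state; in shares, O1-C3 stands at 57% of its change in bond order at the transition state, and C9-O2 stands at 29% of its change in bond order. And the breaking bond? Here C9-O1 stands at 60% of its change in bond order.

Where does the saddle point stand between the two sides? By the computed bond orders, on average the three forming and breaking bonds stand at 49% of their change in bond order, and the transition state is central.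

How high is the climb? The calculation finds a barrier above the separate reactants that comes to 48.0 kcal/mol. What does the product side give? The same energies yield a reaction energy of -5.0 kcal/mol. And the way back? It comes with a reverse barrier of 53.0 kcal/mol above the product.

The answer: a barrier of 48.0 kcal/mol above the separate reactants at B3LYP-D3/TZVP; a reaction energy of -5.0 kcal/mol at B3LYP-D3/TZVP.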